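Read off the drawing, `O=C1CC[N+:4](=[CH2:1])[N-:8]1.COC[CH:5]=[CH2:7]>>COC[C@H:5]1[CH2:1][N:4]2CCC(=O)[N:8]2[CH2:7]1` has a carbonyl group next to N8 and a methoxymethyl group on C5. As drawn, from left to right, this step is a 1,3-dipolar cycloaddition of an azomethine imine to an alkene.

What is each molecule on the left? `[CH2:1]=[N+:4]1CCC(=O)[N-:8]1` is a five-membered ring of two nitrogens and three carbons, one of them the carbonyl carbon. N4 bears the positive formal charge and a double bond out of the ring to the methylene end C1. N8 bears the negative formal charge and is bonded to N4. `[CH2:7]=[CH:5]COC` is a terminal alkene: C7 is its methylene end, and C5 carries one hydrogen and the methoxymethyl group.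

What stands on the right? `COC[C@H:5]1[CH2:1][N:4]2CCC(=O)[N:8]2[CH2:7]1` has two five-membered rings that share the bond between the two nitrogens. The formal charges on N4 and N8 are gone.

Which bonds are new? C1-C5 forms and N8-C7 forms. C1 now links N4 to C5, and C7 links N8 to C5, which closes the new ring.

What becomes of the two double bonds? C1-N4 drops to a single bond, and C5-C7 drops to a single bond.

What sits at C5 on the product side? It is a stereocentre, drawn with one configuration, and bears C1, C7, the methoxymethyl group and a hydrogen.

All energies are electronic energies in the gas phase; the geometries come from B3LYP-D3(BJ)/def2-SVP and stay the same at both levels; reaction energies are differences between the separate, relaxed molecules of the two sides.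

At B3LYP/def2-SVP this step's reaction energy is -37.7 kcal/mol; at B3LYP-D3(BJ)/def2-SVP it is -44.6 kcal/mol: the reaction energy shifts by -6.9 kcal/mol.

Within the class, over 238 counted steps, the shift has a median of -8.8 kcal/mol, eight of ten from -10.7 kcal/mol to -7.3 kcal/mol; among those counted, this step lies over that span.

For a further step in this class, the reaction energy at B3LYP-D3(BJ)/def2-SVP is estimated as the one at B3LYP/def2-SVP less 8.8 kcal/mol, with a margin of 1.9 kcal/mol, as far as that span reaches from the median; such a margin covers the move from one level to the other and says nothing of the error left at the second.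

Applied to this step, the rule turns -37.7 kcal/mol into -46.5 kcal/mol (less 8.8 kcal/mol), against -44.6 kcal/mol at B3LYP-D3(BJ)/def2-SVP; the difference, 1.9 kcal/mol, is inside the margin; since the margin is the span's longer side, a step beyond the end nearer the median can still lie inside it.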